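Two bonds have to form in `COC(=O)[C:8](C)=[N+:9]=[N-:7].N#CC[N:2]=[CH2:4]>>COC(=O)[C@:8]1(C)[N:9]=[N:7][N:2](CC#N)[CH2:4]1`: C8-C4 and N7-N2. Nothing drawn breaks outright. C8-N9 drops to a single bond. C4-N2 drops to a single bond. I read the partners off the drawing. In `COC(=O)[C:8](C)=[N+:9]=[N-:7]`, C8 carries the ester group and a methyl group, N9 bears the positive formal charge and N7 the negative one. In `[CH2:4]=[N:2]CC#N`, C4 is the methylene end of the double bond and N2 carries the cyanomethyl group. The ring in `COC(=O)[C@@:8]1(C)[CH2:4][N:2](CC#N)[N:7]=[N:9]1` has five atoms: C8, N9, N7, N2 and C4. As drawn, from left to right, this step is a 1,3-dipolar cycloaddition of a diazo compound to an imine.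

So I know what happens to the atoms. What I do not know is the height of the saddle point. How high is it? Is there one number for it, or several? What happens to that number when I go from one kind of energy to the next? What happens when the geometries stay and the level moves?

I start from a fixed convention: the level is ωB97M-V/def2-TZVP//B3LYP-D3(BJ)/def2-SVP in the gas phase, the energies are given in electronic energy and a barrier is counted from the separated molecules, unless something else is named. With that settled, the step has to pass a 15.8 kcal/mol barrier at ωB97M-V/def2-TZVP//B3LYP-D3(BJ)/def2-SVP in the gas phase, in electronic energy, above the separated molecules.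

Now I go through the kinds one by one. Zero-point energy is the vibrational energy that a molecule keeps even in its lowest vibrational state. Including it, I write down a 17.4 kcal/mol barrier at ωB97M-V/def2-TZVP//B3LYP-D3(BJ)/def2-SVP in the gas phase, in electronic energy with zero-point energy, above the separated molecules. Enthalpy is next, and there I get a 16.5 kcal/mol barrier at ωB97M-V/def2-TZVP//B3LYP-D3(BJ)/def2-SVP in the gas phase, in enthalpy, above the separated molecules. Free energy is the next kind. In the harmonic treatment, the calculation has a 31.3 kcal/mol barrier at ωB97M-V/def2-TZVP//B3LYP-D3(BJ)/def2-SVP in the gas phase, in free energy (harmonic, 1 atm), above the separated molecules. The treatment of low modes is my next stop. Here I note a 31.7 kcal/mol barrier at ωB97M-V/def2-TZVP//B3LYP-D3(BJ)/def2-SVP in the gas phase, in free energy (low modes after Grimme, 1 atm), above the separated molecules. That leaves the standard state. I take the harmonic free energy again and arrive at a 29.4 kcal/mol barrier at ωB97M-V/def2-TZVP//B3LYP-D3(BJ)/def2-SVP in the gas phase, in free energy (harmonic, 1 M), above the separated molecules. Keeping the low modes after Grimme, I arrive at a 29.8 kcal/mol barrier at ωB97M-V/def2-TZVP//B3LYP-D3(BJ)/def2-SVP in the gas phase, in free energy (low modes after Grimme, 1 M), above the separated molecules.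

Now I hold the geometries still and move the level. Keeping the structures of the saddle point and of the minima on both sides as B3LYP-D3(BJ)/def2-SVP gave them, the barrier in electronic energy above the separated molecules in the gas phase is 12.1 kcal/mol at B3LYP-D3(BJ)/def2-SVP, 18.3 kcal/mol at M06-2X/def2-TZVP, 16.0 kcal/mol at ωB97X-D/6-311+G(d,p) and 15.8 kcal/mol at ωB97M-V/def2-TZVP. I set each of two levels against the geometry's own. In electronic energy in the gas phase, the change from B3LYP-D3(BJ)/def2-SVP to M06-2X/def2-TZVP//B3LYP-D3(BJ)/def2-SVP raises the barrier, counted from the separated molecules, by 6.2 kcal/mol. In electronic energy in the gas phase, the change from B3LYP-D3(BJ)/def2-SVP to ωB97X-D/6-311+G(d,p)//B3LYP-D3(BJ)/def2-SVP raises the barrier, counted from the separated molecules, by 3.9 kcal/mol.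

Where does the step lead? The step has a -12.2 kcal/mol reaction energy at B3LYP-D3(BJ)/def2-SVP in the gas phase, in electronic energy, between the minima at the two ends of the path. It has a -17.5 kcal/mol reaction energy at ωB97M-V/def2-TZVP//B3LYP-D3(BJ)/def2-SVP in the gas phase, in electronic energy, between the minima at the two ends of the path.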